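Let's begin with what the forecaster had in hand, and you are now sitting in the same seat. You have the structures, the bonds that change and the question being asked, while every energy, length and charge from the calculation stays hidden from you. Here is the reaction as drawn: `C[Se@:6](=[O:1])[C@:8]1(Cc2ccccc2)CC[CH2:7]1>>C[Se:6][OH:1].c1ccc(C[C:8]2=[CH:7]CC2)cc1`. As drawn, from left to right, this step is a selenoxide syn elimination.

Read the left side slowly. Selenium carries a methyl group and an oxygen, and it is bonded to C8. C8 also bears a benzyl group and belongs to a carbon ring. The ring in the reactant has four members. C7 is the ring neighbour of C8, and it carries the hydrogen H7. On the right you find two molecules: a small one with selenium, methyl and a hydroxyl group, and the ring again, now with a double bond.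

Which bonds must change? H7-O1 forms, H7-C7 breaks and C8-Se6 breaks, while C7-C8 rises to a double bond and Se6-O1 drops to a single bond.

So what would you reason from there? The forecaster reasoned that no charged intermediate would be involved. It judged that the barrier would depend on how easily the cyclic arrangement could be reached. It also thought the height would depend on how much of the bond-breaking cost the new oxygen-hydrogen bond and the incipient double bond would repay. The forecaster argued that the small ring would hold the hydrogen on C7 nearly eclipsed with the selenium on C8. It concluded that this would cost little twisting. The forecaster thought the full substitution at C8 would help the bond to selenium let go. Against that, it reasoned that a double bond in the small ring would add cost, and it thought the weakly basic oxygen would charge a price for the hydrogen.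

What about the shape at the top of the climb? The forecaster expected C8-Se6 to be stretched beyond its normal length. It expected H7-C7 to be elongated, and it pictured the hydrogen still short of its arrival at O1. The two bond changes should run roughly in step, and the transition state should sit near the middle of the path.

Now the calculation, and you need its ground rules: unless the sentence names something else, read every energy as free energy (low modes after Grimme, 1 M) at ωB97M-V/def2-TZVP on geometries from B3LYP-D3(BJ)/def2-SVP in the gas phase and every barrier as measured from the minimum at the reactant end of the path. How high is the climb? Across the functionals tried, the barrier in free energy (low modes after Grimme, 1 M) above the minimum at the reactant end of the path in the gas phase, always with the saddle point and the minima on both sides as optimised at B3LYP-D3(BJ)/def2-SVP, comes to 15.4 kcal/mol at B3LYP-D3(BJ)/def2-SVP, 18.0 kcal/mol at B3LYP-D3(BJ)/6-31G(d), 21.1 kcal/mol at M06-2X/6-31G(d), 19.2 kcal/mol at PBE0-D3(BJ)/def2-TZVP and 23.1 kcal/mol at ωB97M-V/def2-TZVP. The blind forecast of 22.0 kcal/mol for the barrier in free energy (low modes after Grimme, 1 M) above the minimum at the reactant end of the path at ωB97M-V/def2-TZVP//B3LYP-D3(BJ)/def2-SVP in the gas phase lies 1.1 kcal/mol under the calculated value and counts as a hit. The path ends with a reaction energy that comes to -4.3 kcal/mol in free energy (low modes after Grimme, 1 M) between the minima at the two ends of the path at ωB97M-V/def2-TZVP//B3LYP-D3(BJ)/def2-SVP in the gas phase. The path has a single stage.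

Let's go to the geometry, beginning with the carbon-hydrogen bond. The optimised structures give an H7-C7 distance of 1.10 Å at the reactant end of the path and an H7-C7 distance of 1.33 Å at the transition state. The forecast of 1.35 Å for H7-C7 is 0.02 Å longer than the calculated value and counts as a hit.

And the bond to selenium? Here the computed path runs from a C8-Se6 distance of 2.02 Å at the reactant end of the path to a C8-Se6 distance of 2.52 Å at the transition state. The forecast of 2.40 Å for C8-Se6 is 0.12 Å shorter than the calculated value and counts as a hit.

Where does the hydrogen stand relative to its new partner? The saddle point has an H7-O1 distance of 1.28 Å, and the path finishes with an H7-O1 distance of 0.97 Å at the product end of the path.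

You now need a yardstick for the electrons: the bond orders are of Wiberg's kind, in the IAO basis and the charges are IAO charges, at B3LYP-D3(BJ)/def2-SVP. At the saddle point you read H7-C7 with a bond order of 0.48 at the transition state and H7-O1 with a bond order of 0.41. The bond order of C8-Se6 at the transition state, 0.40, is smaller than that of H7-C7, 0.48. Inside the ring, the calculation has C7-C8 with a bond order of 1.29 at the transition state.

Where does the charge sit along the way? On selenium you find Se6 with a charge of 1.07 e at the reactant end of the path, and then Se6 with a charge of 0.68 e at the transition state. On oxygen you find O1 with a charge of -0.89 e at the reactant end of the path, and then O1 with a charge of -0.72 e at the transition state. The migrating atom shows H7 with a charge of 0.13 e at the reactant end of the path, and then H7 with a charge of 0.23 e at the transition state.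

How far has each bond come at the top? H7-O1 has covered 48% of the way to its product bond order; H7-C7 has covered 49% of the way to its product bond order; C8-Se6 has covered 50% of the way to its product bond order. At the transition state, H7-C7 and H7-O1 are about equally far along. On average the three forming and breaking bonds stand at 49% of their change in bond order at the transition state, with a synchronicity of 0.99 at the transition state. The blind forecast that the transition state would be central holds: the transition state is central.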